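`Fc1ccc([C:9]#[N+:2][CH2-:3])cc1.[CH2:5]=[O:4]`

Two bonds have to be made here, C9-C5 and C3-O4, and the drawing shows none that breaks: `Fc1ccc([C:9]#[N+:2][CH2-:3])cc1.[CH2:5]=[O:4]>>Fc1ccc([C:9]2=[N:2][CH2:3][O:4][CH2:5]2)cc1`. The step drawn here, read from left to right, is a 1,3-dipolar cycloaddition of a nitrile ylide to a carbonyl group.

Check the left side atom by atom. C9 carries the fluorinated benzene ring and is tied to N2 by a triple bond. N2 bears the formal positive charge, and C3, a methylene end, bears the formal negative one. The other molecule, `[CH2:5]=[O:4]`, brings C5 and O4, joined by a double bond. C5-O4 drops to a single bond.

Now the right side, `Fc1ccc([C:9]2=[N:2][CH2:3][O:4][CH2:5]2)cc1`, which holds a five-membered ring. Walk around it and test the labels: C9 is doubly bound to N2, N2 to C3, C3 to O4, O4 to C5, and C5 back to C9. C9 still carries the fluorinated benzene ring. So the pairing can be read from the labels: C9 meets C5, and C3 meets O4.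

A drawing gives connections and formal charges, and it leaves every height open. Any energy that comes next needs its terms stated: unless the sentence names something else, read every energy as electronic energy at B3LYP-D3(BJ)/def2-SVP in the gas phase and every barrier as measured from the complex of the two partners. As for how a bond is gauged, by bond order is meant the Wiberg bond order in the IAO basis.

How far apart do C9 and C5 stand partway along, how far C3 and O4, and at what energy? 25% into the stretch of the path in which the bonds change, the electronic energy at B3LYP-D3(BJ)/def2-SVP in the gas phase stands at 1.7 kcal/mol above the complex of the two partners; C9-C5 is 2.24 Å long (bond order 0.28), C3-O4 is 2.62 Å long (0.11).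

Where, then, does the transition state lie? 34% of the stretch of the path in which the bonds change lies before the transition state.

How high does that transition state stand? The calculation finds a barrier of 1.9 kcal/mol in electronic energy above the complex of the two partners at B3LYP-D3(BJ)/def2-SVP in the gas phase. Beside it stands a barrier of 2.6 kcal/mol in electronic energy above the complex of the two partners at ωB97M-V/def2-TZVP//B3LYP-D3(BJ)/def2-SVP in the gas phase.

A sceptic will ask for a criterion here: is this transition state early or late, and by what measure? Early or late is judged here by the bond orders: on average the two forming bonds have come 20% of their way at the transition state (early under 40%, late over 60%), which makes it early; the place on the way, in per cent of the stretch, is a second measure. The path has a single stage.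

Then look at C9-C5 and C3-O4 once more: what lengths and bond orders do they reach? 98% into the stretch of the path in which the bonds change, the electronic energy at B3LYP-D3(BJ)/def2-SVP in the gas phase stands at 44.9 kcal/mol below the complex of the two partners; C9-C5 is 1.57 Å long (bond order 0.97), C3-O4 is 1.61 Å long (0.84). At 98% of that stretch the path is not yet at its end: the energy there lies 9.7 kcal/mol above the minimum at the product end of the path. The whole step comes out with a reaction energy of -54.6 kcal/mol in electronic energy between the minima at the two ends of the path at B3LYP-D3(BJ)/def2-SVP in the gas phase. This step's reaction energy is better taken from ωB97M-V/def2-TZVP, which on the same geometries gives -62.0 kcal/mol.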